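Three bonds are marked for change in `C[C:6](=[O:9])[O:1][C@@H:7](C(F)(F)F)[CH2:5]C#N>>C[C:6]([OH:9])=[O:1].N#C/[CH:5]=[CH:7]/C(F)(F)F`: H5-O9 forms, while H5-C5 and C7-O1 break. Read the drawing atom by atom. C7 bears the trifluoromethyl group and O1 of the ester group, and C5 next to it bears the cyano group and H5. O9 is the carbonyl oxygen on C6. Between the two ends of the reaction, C5-C7 rises to a double bond, O1-C6 rises to a double bond, and C6-O9 drops to a single bond. At the saddle point the reacting atoms form a ring of six atoms: H5, O9, C6, O1, C7 and C5. The step drawn here, read from left to right, is an ester pyrolysis (syn elimination of an acid from a carboxylic or carbonic ester).

Before anyone quotes a height for this saddle point, four things have to be known: what kind of energy is meant, where the count starts, which level of theory supplies it, and which medium surrounds the molecule. How high is it, and does that figure survive a change of any of these terms? Unless something else is named, barriers are counted from the reactant at its lowest located minimum and given in electronic energy, in the gas phase, at ωB97M-V/def2-TZVP//B3LYP-D3(BJ)/def2-SVP. On that convention the step faces a barrier of 46.9 kcal/mol above the reactant at its lowest located minimum, in electronic energy at ωB97M-V/def2-TZVP//B3LYP-D3(BJ)/def2-SVP in the gas phase.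

What happens to the figure when the zero moves? The reactant end of the path is a minimum in its own right, a second starting point for the same saddle point. Counted from there, the step shows a barrier of 43.1 kcal/mol above the minimum at the reactant end of the path, in electronic energy at ωB97M-V/def2-TZVP//B3LYP-D3(BJ)/def2-SVP in the gas phase.

Now keep the structures and change the method. Level after level on the same structures (the saddle point and the minima on both sides, from B3LYP-D3(BJ)/def2-SVP), the barrier in electronic energy above the reactant at its lowest located minimum in the gas phase reads 43.0 kcal/mol at B3LYP-D3(BJ)/def2-SVP, 47.8 kcal/mol at M06-2X/6-311+G(d,p), 46.5 kcal/mol at ωB97X-D/def2-SVP and 46.9 kcal/mol at ωB97M-V/def2-TZVP. How big is each departure from the level that made the geometries? Set against B3LYP-D3(BJ)/def2-SVP, M06-2X/6-311+G(d,p)//B3LYP-D3(BJ)/def2-SVP raises the barrier, counted from the reactant at its lowest located minimum, by 4.8 kcal/mol; both barriers are in electronic energy in the gas phase. The next comparison has the same form: set against B3LYP-D3(BJ)/def2-SVP, ωB97X-D/def2-SVP//B3LYP-D3(BJ)/def2-SVP raises the barrier, counted from the reactant at its lowest located minimum, by 3.5 kcal/mol; both barriers are in electronic energy in the gas phase.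

One term remains, the medium, with two solvents and two continuum models for each. Does the count move once the gas phase is left? For the first solvent, the barrier, counted from the reactant at its lowest located minimum, falls by 1.6 kcal/mol on the way from the gas phase into a conductor-like polarizable continuum model of acetonitrile, at B3LYP-D3(BJ)/def2-SVP, in electronic energy. Its second model brings a figure of the same kind: the barrier, counted from the reactant at its lowest located minimum, falls by 1.4 kcal/mol on the way from the gas phase into the SMD (solvation model based on density) continuum model of acetonitrile, at B3LYP-D3(BJ)/def2-SVP, in electronic energy. The second solvent gets the same two treatments. The barrier, counted from the reactant at its lowest located minimum, moves by 0.9 kcal/mol on the way from the gas phase into a conductor-like polarizable continuum model of toluene, at B3LYP-D3(BJ)/def2-SVP, in electronic energy: the two values count as about the same. The barrier, counted from the reactant at its lowest located minimum, moves by 0.8 kcal/mol on the way from the gas phase into the SMD (solvation model based on density) continuum model of toluene, at B3LYP-D3(BJ)/def2-SVP, in electronic energy: the two values count as about the same.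

Where does the step lead? Its products are `CC(=O)O` and `N#C/C=C/C(F)(F)F`. The path has a reaction energy that comes to 7.3 kcal/mol between the minima at the two ends of the path, in electronic energy at B3LYP-D3(BJ)/def2-SVP in the gas phase. It also has a reaction energy that comes to 9.0 kcal/mol between the minima at the two ends of the path, in electronic energy at ωB97M-V/def2-TZVP//B3LYP-D3(BJ)/def2-SVP in the gas phase.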